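The bonds to break and rebuild can all be read off this drawing: `CC(C)C[C@H]1C[C@@:5]2(C)[N:1]=[N:6][C@@H:7]1[N:4]=[N:9]2>>CC(C)C[C@H]1C[C:5](C)=[N:1][N:6]=[CH:7]1.[N:4]#[N:9]`. The starting material is one molecule in which two carbons, C5 and C7, are tied to each other by three separate links. One link is the pair N1 and N6, double-bonded to each other, with N1 on C5 and N6 on C7. The second is the pair N4 and N9, also double-bonded to each other, with N9 on C5 and N4 on C7. The third link is a two-carbon piece: a methylene group on C5 and, on C7, a ring carbon that carries an isobutyl group and a hydrogen. C5 carries a methyl group, and C7 carries a hydrogen. In the reaction, C5-N9 breaks and N4-C7 breaks, and N4 and N9 leave as dinitrogen, with N9-N4 rising to a triple bond. In the ring left behind, C5-N1 rises to a double bond, C7-N6 rises to a double bond, and N6-N1 drops to a single bond. The organic product is a six-membered ring with two neighbouring nitrogens, each carrying a new carbon-nitrogen double bond.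

For this reaction's class there is a card (a summary in numbers, counted over reactions of one class), made from 30 reactions that we computed ourselves; as drawn, each is a retro-Diels-Alder loss of dinitrogen from the bridged adduct of an azine and an alkene or allene; these reactions all start from the adduct of 3-methyl-1,2,4,5-tetrazine, pyridazine or a 1,2,4-triazine, and a monosubstituted alkene, an (E)-1,2-disubstituted alkene, a 1,1-disubstituted alkene or a cyclopropene; in all they have 13 to 15 non-hydrogen atoms. At ωB97M-V/def2-TZVP//B3LYP-D3(BJ)/def2-SVP in the gas phase, all energies are electronic; a barrier counts from the minimum at the reactant end of the path. On the card the middle eight tenths of the barriers run from 9.3 kcal/mol to 12.6 kcal/mol, around a median of 10.2 kcal/mol. Estimating each member by the median of all the others gives a mean absolute error of 1.1 kcal/mol, and 83% of the members come out within two kcal/mol. Estimated from the other members alone, this reaction's barrier is 10.2 kcal/mol. The barrier that the calculation finds for this reaction is 12.9 kcal/mol. The range of eight in ten of the card's barriers has this one over its upper end. By 2.7 kcal/mol the estimate is too low: a miss larger than the card's mean error, 1.1 kcal/mol. For the two breaking bonds the card keeps two counts: one of the shorter and one of the longer in each reaction; at the saddle point, the shorter breaking bond (N4-C7 here): between 1.77 Å and 1.81 Å in eight of ten of the card's reactions, 1.80 Å by the card's estimate, 1.79 Å in the calculation; the longer breaking bond (C5-N9 here): between 1.83 Å and 1.88 Å in eight of ten of the card's reactions, 1.84 Å by the card's estimate, 1.84 Å in the calculation.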